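Student: How far does the barrier for splitting this ring depend on the level at which I evaluate it?

Tutor: Let us begin with the bonds. In `[H]/N=[C:6]1/[CH2:5][O:4][N:3](C)[CH2:1]1` two ring bonds have to go: C5-C6 breaks and C1-N3 breaks. Nothing new forms between the fragments. The ring as drawn has five members, running C1, N3, O4, C5, C6 and back to C1. N3 carries a methyl group, and C6 carries the exocyclic imine nitrogen. Once the two bonds are cut, the atoms fall into two groups. N3, O4 and C5 stay connected and leave as `C/[N:3]=[O+:4]\[CH2-:5]`, drawn with a positive formal charge on O4 and a negative one on C5. C1 and C6 stay connected and leave, with the imine nitrogen, as `N=[C:6]=[CH2:1]`. In the drawn products C1-C6 and N3-O4 rise to double bonds, and C5-O4 is the other link that survives inside its fragment.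

The whole step is then `[H]/N=[C:6]1/[CH2:5][O:4][N:3](C)[CH2:1]1>>C/[N:3]=[O+:4]\[CH2-:5].N=[C:6]=[CH2:1]`.

Now to your question, which needs a convention for the energies. Let me fix it once: unless something else is named, an energy here is an electronic energy at B3LYP-D3(BJ)/def2-SVP in the gas phase, and a barrier is counted from the minimum at the reactant end of the path. The saddle point and the minima on either side of it were optimised at B3LYP-D3(BJ)/def2-SVP, and the other three levels are single points on those structures.

What is open, then? What does leaving out the dispersion term do to the barrier of this step? What does going to each of the two levels with the triple-zeta basis set do to it? And how high is the barrier itself at each of them?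

Take the shifts in turn, beginning with the level that stands nearest in name to the geometry's own. For that one the calculation finds that going from B3LYP-D3(BJ)/def2-SVP to B3LYP/def2-SVP//B3LYP-D3(BJ)/def2-SVP, in electronic energy in the gas phase, moves the barrier, counted from the minimum at the reactant end of the path, by 0.6 kcal/mol, which counts as about the same. Next comes the first of the other two levels, where going from B3LYP-D3(BJ)/def2-SVP to M06-2X/def2-TZVP//B3LYP-D3(BJ)/def2-SVP, in electronic energy in the gas phase, raises the barrier, counted from the minimum at the reactant end of the path, by 6.7 kcal/mol. For the remaining level, going from B3LYP-D3(BJ)/def2-SVP to ωB97M-V/def2-TZVP//B3LYP-D3(BJ)/def2-SVP, in electronic energy in the gas phase, raises the barrier, counted from the minimum at the reactant end of the path, by 8.7 kcal/mol.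

With the shifts in hand, here are the barriers themselves in the same order of levels. Keeping the structures of the saddle point and of the minima on both sides as B3LYP-D3(BJ)/def2-SVP gave them, the barrier in electronic energy above the minimum at the reactant end of the path in the gas phase is 85.2 kcal/mol at B3LYP-D3(BJ)/def2-SVP, 85.9 kcal/mol at B3LYP/def2-SVP, 92.0 kcal/mol at M06-2X/def2-TZVP and 93.9 kcal/mol at ωB97M-V/def2-TZVP.

You may also ask what the two fragments cost relative to the ring. At the geometry's own level the step has a reaction energy of 71.9 kcal/mol in electronic energy between the minima at the two ends of the path at B3LYP-D3(BJ)/def2-SVP in the gas phase. The single points, again in the same order, begin with a reaction energy of 69.9 kcal/mol in electronic energy between the minima at the two ends of the path at B3LYP/def2-SVP//B3LYP-D3(BJ)/def2-SVP in the gas phase. After it stands a reaction energy of 77.7 kcal/mol in electronic energy between the minima at the two ends of the path at M06-2X/def2-TZVP//B3LYP-D3(BJ)/def2-SVP in the gas phase. The series closes with a reaction energy of 79.7 kcal/mol in electronic energy between the minima at the two ends of the path at ωB97M-V/def2-TZVP//B3LYP-D3(BJ)/def2-SVP in the gas phase.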